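A: Start at the reactant end of the path, with every bond as drawn: `C[Si](C)(C)[C@@:5]1(C)[CH2:1][CH:9]=[N:2]1>>C[Si](C)(C)/[C:5](C)=[N:2]\[CH:9]=[CH2:1]`. The left side shows a four-membered ring of one nitrogen and three carbons. C5 carries a methyl group and a trimethylsilyl group, and it is bonded to C1 and to N2. C1 is a methylene carbon between C5 and C9. C9 bears one hydrogen and is doubly bonded to N2.

B: And the right side?

A: An open chain, with the ring gone. C5 is doubly bonded to N2, N2 is singly bonded to C9, and C9 is doubly bonded to C1, which is now a methylene end.

B: So the methyl group and the trimethylsilyl group stay on C5 on both sides. C1 carries two hydrogens on both sides, and C9 carries one. Which bonds of the ring have to change?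

A: C1-C5 breaks. C9-N2 drops to a single bond. C1-C9 rises to a double bond, and N2-C5 rises to a double bond. The step drawn here, read from left to right, is a four-electron ring opening of a 1-azetine.

B: Then we need our terms fixed, and we can walk along the path from the left side.

A: Energies are given in electronic energy at B3LYP-D3(BJ)/def2-SVP in the gas phase and a barrier is counted from the minimum at the reactant end of the path, unless something else is named. The bond orders are of Wiberg's kind, in the IAO basis. The bond to look at is C1-C5: the point at 2% of the stretch of the path in which the bonds change has an electronic energy at B3LYP-D3(BJ)/def2-SVP in the gas phase of 10.6 kcal/mol above the minimum at the reactant end of the path, with 1.74 Å for C1-C5 (bond order 0.91). Along the path the bonds change in one stage.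

B: Where does the transition state lie?

A: The transition state is reached at 34% of the stretch of the path in which the bonds change.

B: How high is the barrier?

A: The climb comes out as a barrier of 27.5 kcal/mol at B3LYP-D3(BJ)/def2-SVP in the gas phase, in electronic energy, above the minimum at the reactant end of the path. Beside it stands a barrier of 30.3 kcal/mol at ωB97M-V/def2-TZVP//B3LYP-D3(BJ)/def2-SVP in the gas phase, in electronic energy, above the minimum at the reactant end of the path.

B: How far has the bond change come at the transition state?

A: Judged by how far the bond change has come at the transition state, 45% (under 40% early, over 60% late), the transition state is central; the per cent of the stretch says where it lies on the way, which is another measure.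

B: Where does C1-C5 reach the middle of its change?

A: C1-C5 reaches half of its change at 37% of the stretch of the path in which the bonds change.

B: Further along, what is left of C1-C5?

A: The point at 77% of the stretch of the path in which the bonds change has an electronic energy at B3LYP-D3(BJ)/def2-SVP in the gas phase of 11.2 kcal/mol above the minimum at the reactant end of the path, with 2.59 Å for C1-C5 (bond order 0.12). The point at 77% of that stretch is not the path's end: its energy stands 17.8 kcal/mol above the minimum at the product end of the path. The step has a reaction energy of -6.6 kcal/mol at B3LYP-D3(BJ)/def2-SVP in the gas phase, in electronic energy, between the minima at the two ends of the path.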